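The forecaster could see the drawn structures, the bonds that change, the level, the medium and the question asked. It could see no number of the calculation. The drawn step is `CO[C:4]1=[CH:2][C@@H:9](c2cccnc2)[C:7]1=O>>CO[C:4](/[CH:2]=[CH:9]/c1cccnc1)=[C:7]=O`.

The step drawn here, read from left to right, is an electrocyclic ring opening of a cyclobutenone to a vinylketene.

The reactant is a four-membered ring that carries a methoxy group and a pyridine ring. Its ring atoms are C4, C2, C9 and C7. C7 is the carbonyl carbon and lies between C4 and C9. C4 bears the methoxy group and is doubly bonded to C2, which bears one hydrogen. C9 is the saturated ring carbon, with the pyridine ring and one hydrogen on it. The bond C7-C9 breaks, C2-C9 rises to a double bond, C4-C2 drops to a single bond and C7-C4 rises to a double bond, so C7 ends up doubly bonded to both C4 and its oxygen. The product is an open chain, and its double bond between C2 and C9 is drawn trans, with C4 and the pyridine ring on opposite sides.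

The forecaster reasoned that the pyridine ring on C9 would conjugate with the pi system developing there at the transition state. That conjugation should lower the barrier against an unsubstituted ring. The methoxy group on C4 should donate into the forming double bond to C7. That donation should stabilize the transition state as well. The forecaster argued that these two groups should make the step easier than in the bare ring. The forecaster pictured C7-C9 at the transition state as stretched but not yet lost, with the new pi bonds partly formed. It concluded that the transition state would be central. The forecaster concluded with one figure for the C7-C9 distance and one figure for the free-energy barrier.

The calculation can now be read in the order of the structures: geometry at the saddle point, then bonding, then energy.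

The optimised structures have C7-C9 measuring 1.58 Å at the reactant end of the path and C7-C9 measuring 2.22 Å at the transition state. The forecast of 2.10 Å for C7-C9 was 0.12 Å too short, which counts as a hit.

The bonding comes next. The bond orders are of Wiberg's kind, in the IAO basis and the charges are IAO charges, at B3LYP-D3(BJ)/def2-SVP. The three bonds that change order show a C7-C4 bond order of 1.25 at the transition state, a C2-C9 bond order of 1.30 and a C4-C2 bond order of 1.40. The bond that breaks stands at a C7-C9 bond order of 0.36, and C7-C9 has covered 64% of the way to its product bond order. The blind forecast that the transition state would be central does not hold: the transition state is late. As for the course of the path, along the path the bonds change in one stage.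

The two ends of the breaking bond can be followed through their charges. The computed structures have a charge of 0.35 e on C7 at the reactant end of the path and a charge of 0.32 e on C7 at the transition state. The other end carries a charge of -0.15 e on C9 at the reactant end of the path and a charge of -0.20 e on C9 at the transition state.

The energies remain. What follows is free energy (harmonic, 1 M) at ωB97M-V/def2-TZVP on geometries from B3LYP-D3(BJ)/def2-SVP in the gas phase wherever nothing else is named, with each barrier counted from the minimum at the reactant end of the path. Continuum media form the first check on the barrier. Going from the gas phase to a conductor-like polarizable continuum model of toluene at B3LYP-D3(BJ)/def2-SVP, in electronic energy, moves the barrier, counted from the minimum at the reactant end of the path, by 0.4 kcal/mol, which counts as about the same, and going from the gas phase to the SMD (solvation model based on density) continuum model of toluene at B3LYP-D3(BJ)/def2-SVP, in electronic energy, moves the barrier, counted from the minimum at the reactant end of the path, by 0.8 kcal/mol, which counts as about the same. Going from the gas phase to a conductor-like polarizable continuum model of acetonitrile at B3LYP-D3(BJ)/def2-SVP, in electronic energy, moves the barrier, counted from the minimum at the reactant end of the path, by 0.7 kcal/mol, which counts as about the same, and going from the gas phase to the SMD (solvation model based on density) continuum model of acetonitrile at B3LYP-D3(BJ)/def2-SVP, in electronic energy, raises the barrier, counted from the minimum at the reactant end of the path, by 1.1 kcal/mol. The balance of the whole step comes to an 8.9 kcal/mol reaction energy in free energy (harmonic, 1 M) between the minima at the two ends of the path at ωB97M-V/def2-TZVP//B3LYP-D3(BJ)/def2-SVP in the gas phase. The height of the barrier closes the account. Keeping the structures of the saddle point and of the minima on both sides as B3LYP-D3(BJ)/def2-SVP gave them, the barrier in free energy (harmonic, 1 M) above the minimum at the reactant end of the path in the gas phase is 22.2 kcal/mol at B3LYP-D3(BJ)/def2-SVP, 26.6 kcal/mol at M06-2X/6-311+G(d,p), 26.4 kcal/mol at M06-2X/def2-TZVP, 28.2 kcal/mol at ωB97X-D/6-311+G(d,p) and 27.7 kcal/mol at ωB97M-V/def2-TZVP. The blind forecast of 25.0 kcal/mol for the barrier in free energy (harmonic, 1 M) above the minimum at the reactant end of the path at ωB97M-V/def2-TZVP//B3LYP-D3(BJ)/def2-SVP in the gas phase was 2.7 kcal/mol too low.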